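In the reaction `COc1cccc(-c2cn[c:1]([N:5]=[N+:6]=[N-:7])[n:3]c2)c1>>COc1cccc(-c2cn[c:1]3[n:5][n:6][n:7][n:3]3c2)c1`, C1 is the carbon of a pyrimidine ring that stands between two ring nitrogens, N3 and a second, unlabelled nitrogen, and it carries the azide group through N5. The azide is an unbranched chain that runs from C1 through N5 and N6 to N7, with N7 at its open end. As drawn, N6 bears a positive formal charge and N7 a negative one. N3 has two neighbours, both in the ring: C1 and a ring carbon that carries a hydrogen. The ring carbon across from C1 carries a phenyl ring with a methoxy group in the meta position. One ring carbon bearing a hydrogen lies between that aryl-bearing carbon and each ring nitrogen. The ring is drawn with the same sequence of atoms on both sides of C1, so N3 and the unlabelled nitrogen are equivalent in the drawn reactant.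

The step drawn here, read from left to right, is an azide-tetrazole ring closure.

Comparing the two sides, reactant and product are isomers, and one new bond appears: N3-N7 forms. It joins the open end of the azide chain to the ring nitrogen beside C1, and N3 now has three neighbours: C1, its ring carbon and N7. No bond breaks as drawn. C1-N5 and N6-N7 are present on both sides, and both are links of the new ring, which runs from C1 through N5, N6, N7 and N3 and back to C1. C1 and N3, bonded to each other from the start, are the two atoms that the rings share in the product. The drawn product is neutral at every atom. It consists of two fused rings: a five-membered tetrazole ring of four nitrogens and one carbon, and a six-membered ring that keeps the aryl group on its original carbon. The unlabelled ring nitrogen takes on no new bond, and the methoxyphenyl group stays as it was.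

At B3LYP-D3(BJ)/def2-SVP in the gas phase: electronic energies, counted from the minimum at the reactant end of the path; a bond's progress is the share made of its change in Wiberg bond order between the path's two ends. 24.7 kcal/mol up to the saddle point, +5.9 kcal/mol from end to end of the path. At the saddle point N3-N7 measures 1.94 Å (bond order 0.47). There the forming bond has come 39% of its way; in its class, 382 steps computed alike, the median is 36% and eight of ten lie between 23% and 39%: this step lies at the upper edge of that span, within a point of its end. Up to a reaction energy of +0.9 kcal/mol, their median, these steps make up the half with the lower reaction energies, with saddle points at a median of 25%; the other half at 38%: in this class the bonds have come less far at the saddle points of the steps with the lower reaction energies; this step is of the half with the higher reaction energies. Three classes, computed alike and ordered by their median reaction energies, each with that median and, behind it, the median of how far the bonds have come at its saddle points: a 1,3-dipolar cycloaddition of a nitrile sulfide to an alkyne, 205 steps: -75.4 kcal/mol, 18%; a transfer of two hydrogens from formic acid to an imine, drawn as one step, 37 steps: -17.3 kcal/mol, 50%; this step's class, 382 steps: +0.9 kcal/mol, 36%. Eight of ten or more of the steps of this step's class keep within 13 points of its median; allow for as much on a next step of the class; less far the lower that next step's reaction energy. At the more reliable ωB97M-V/def2-TZVP the median reaction energy for this step's class would be about -5 kcal/mol in place of +0.9 kcal/mol, so over half of the steps counted for it are downhill, not uphill.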